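In `C[C:6](=[CH2:1])[C:8](F)=[CH2:3].Fc1ccc(C[CH:9]=[O:7])cc1>>C[C:6]1=[C:8](F)[CH2:3][C@@H:9](Cc2ccc(F)cc2)[O:7][CH2:1]1`, two groups stand on the inner carbons of the diene: a methyl group on C6 and a fluorine on C8. Its termini, C1 and C3, are plain methylene ends. The aldehyde carbon C9 bears one hydrogen and a benzyl group with fluorine on its ring, and O7 is the carbonyl oxygen. As drawn, from left to right, this step is a hetero-Diels-Alder reaction of a diene with a heterodienophile. Two new bonds form, C3-C9 and C1-O7, and a six-membered ring closes as drawn. C8-C6 rises to a double bond, while C3-C8, C6-C1 and C9-O7 each drop to a single bond. The transition state treated here is the endo one.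

The forecaster reasoned that the aldehyde was a poor dienophile because nothing activated C9 and no Lewis acid sat on O7. The forecaster judged the diene to be only mildly donating. It inferred a barrier of the height that an unactivated aldehyde would need without a catalyst. The forecaster reasoned that turning a carbonyl pi bond into a carbon-oxygen sigma bond would pay less than the all-carbon case. It expected a step that ran downhill by less than that case.

What follows is electronic energy at ωB97M-V/def2-TZVP on geometries from B3LYP-D3(BJ)/def2-SVP in the gas phase, with each barrier counted from the separated molecules, wherever nothing else is named. The climb to the saddle point comes out as a 22.8 kcal/mol barrier in electronic energy above the separated molecules at ωB97M-V/def2-TZVP//B3LYP-D3(BJ)/def2-SVP in the gas phase. The blind forecast of 31.0 kcal/mol for the barrier in electronic energy above the separated molecules at ωB97M-V/def2-TZVP//B3LYP-D3(BJ)/def2-SVP in the gas phase lies 8.2 kcal/mol over the calculated value. The same saddle point can be quoted in other kinds of energy, and zero-point energy comes next, with a 24.7 kcal/mol barrier in electronic energy with zero-point energy above the separated molecules at ωB97M-V/def2-TZVP//B3LYP-D3(BJ)/def2-SVP in the gas phase. Enthalpy gives a 23.8 kcal/mol barrier in enthalpy above the separated molecules at ωB97M-V/def2-TZVP//B3LYP-D3(BJ)/def2-SVP in the gas phase. Free energy brings a 39.3 kcal/mol barrier in free energy (harmonic, 1 atm) above the separated molecules at ωB97M-V/def2-TZVP//B3LYP-D3(BJ)/def2-SVP in the gas phase. The treatment of low modes after Grimme places each vibration's entropy between that of a harmonic oscillator and that of a free rotor, the closer to the rotor the softer the vibration, and it leaves zero-point energy and enthalpy harmonic. With that treatment the calculation arrives at a 39.4 kcal/mol barrier in free energy (low modes after Grimme, 1 atm) above the separated molecules at ωB97M-V/def2-TZVP//B3LYP-D3(BJ)/def2-SVP in the gas phase. At the other standard state, the harmonic treatment has a 37.4 kcal/mol barrier in free energy (harmonic, 1 M) above the separated molecules at ωB97M-V/def2-TZVP//B3LYP-D3(BJ)/def2-SVP in the gas phase. The treatment after Grimme has a 37.5 kcal/mol barrier in free energy (low modes after Grimme, 1 M) above the separated molecules at ωB97M-V/def2-TZVP//B3LYP-D3(BJ)/def2-SVP in the gas phase at that standard state.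

The path ends in the ring. The calculation assigns the step a reaction energy of -21.1 kcal/mol in electronic energy between the minima at the two ends of the path at ωB97M-V/def2-TZVP//B3LYP-D3(BJ)/def2-SVP in the gas phase. The same path also has a reaction energy of -20.0 kcal/mol in electronic energy between the minima at the two ends of the path at B3LYP-D3(BJ)/def2-SVP in the gas phase. The two sides show a reaction energy of -29.2 kcal/mol in electronic energy between the separate, relaxed molecules of the two sides at ωB97M-V/def2-TZVP//B3LYP-D3(BJ)/def2-SVP in the gas phase. The blind forecast of -17.0 kcal/mol for the reaction energy in electronic energy between the separate, relaxed molecules of the two sides at ωB97M-V/def2-TZVP//B3LYP-D3(BJ)/def2-SVP in the gas phase lies 12.2 kcal/mol over the calculated value.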